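In `c1cccc(c1)N1C([C:3](=[CH2:7])[C@H](N1C)C)=O.C1CCC[CH:4]C1>>c1ccccc1N1C(=O)[C:3]([CH2:7][CH:4]2CCCCC2)[C@H](N1C)C`, the bond to be made is C7-C4, and no bond has to break outright. C7-C3 becomes single.

The step is an addition of a carbon radical to the methylene carbon of an alkene that bears a carbonyl group.

Which groups stand at the reacting atoms? C7 is a methylene carbon, bonded to C3 and to two hydrogens. C3 is bonded to the carbonyl carbon and to the ring carbon that bears a methyl group. The ring of the substrate has five atoms, two of them nitrogens, one bearing a phenyl group and the other a methyl group. C4 is the radical carbon of the cyclohexyl radical and carries one hydrogen. In the product as drawn, the unpaired electron stands on C3, beside the carbonyl group.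

What do the two bonds look like at the saddle point? How far apart are C7 and C4 there, and how much has C7-C3 stretched? The optimised structure shows a C7-C4 distance of 2.36 Å at the transition state and a C7-C3 distance of 1.34 Å at the saddle point.

What are the same bonds on either side of it? The reactant has a C7-C3 length of 1.32 Å at the reactant end of the path. The product has C7-C3 measuring 1.47 Å at the product end and a C7-C4 distance of 1.54 Å at the path's end.

How high does the barrier lie, and where does the step finish? For the energies, barriers start from the partners' complex, in gas-phase free energy (298 K and 1 atm, low modes after Grimme). Behind the geometries and energies stands OrbMol v2 (a neural network potential). The calculation finds a 7.0 kcal/mol barrier. For the step as a whole, it finds a -24.7 kcal/mol reaction energy between the path's two minima. A single conformer and arrangement of the partners was followed, and a lower one may exist. The potential imitates ωB97M-V/def2-TZVPD.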